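What different ways can these two molecules close a ring, and how high is the barrier on each way?

Let us begin with what all four paths share. Each one starts from the same pair of molecules, `C[CH:8]=[N+:7]=[N-:3]` and `CC(C)(C)O[C:9](C)=[CH2:1]`. One molecule holds the chain C8, N7, N3, with a carbon at one end and a nitrogen at the other, and C8 carries a methyl group. In the partner, C9 carries a methyl group and a tert-butoxy group, and C1 is the methylene end of the double bond. Each path joins the two ends of the chain to the two ends of that double bond in one step, and the drawn product is a ring of five atoms. On every path C9-C1 drops to a single bond, and C8-N7 drops to a single bond as well.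

Now the fork. The ends can pair in two ways. Paths 3 and 4 make C8-C9 and N3-C1, as in `C[CH:8]=[N+:7]=[N-:3].CC(C)(C)O[C:9](C)=[CH2:1]>>CC(C)(C)O[C@@:9]1(C)[C@H:8](C)[N:7]=[N:3][CH2:1]1`. Paths 1 and 2 make C8-C1 and N3-C9, as in `C[CH:8]=[N+:7]=[N-:3].CC(C)(C)O[C:9](C)=[CH2:1]>>CC(C)(C)O[C@:9]1(C)[N:3]=[N:7][C@@H:8](C)[CH2:1]1`. Within each pair the same bonds form, and the products are stereoisomers: path 3 gives `C[C@@H]1N=NC[C@@]1(C)OC(C)(C)C`, path 4 gives `C[C@@H]1N=NC[C@]1(C)OC(C)(C)C`, path 1 gives `C[C@H]1C[C@](C)(OC(C)(C)C)N=N1` and path 2 gives `C[C@@H]1C[C@](C)(OC(C)(C)C)N=N1`.

Three things are open, then. How far have the new bonds come at each transition state? How high is each barrier? Does any one path stand apart from the others?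

At every transition state the reacting atoms form a ring of five atoms. Bond progress needs a convention, and here bond orders are Wiberg bond orders in the IAO basis and charges are IAO charges, at B3LYP-D3(BJ)/def2-SVP. Energies need one too, and unless something else is named, an energy here is an electronic energy at ωB97M-V/def2-TZVP on geometries from B3LYP-D3(BJ)/def2-SVP in the gas phase and a barrier is counted from the separated molecules.

Take path 3, with its new bonds C8-C9 and N3-C1. C8-C9 stands at 37% of its change in bond order at the transition state of path 3, and N3-C1 stands at 34% of its change in bond order. That structure comes with a barrier on path 3 of 21.1 kcal/mol in electronic energy above the separated molecules at ωB97M-V/def2-TZVP//B3LYP-D3(BJ)/def2-SVP in the gas phase.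

Path 1 pairs the ends the other way. C8-C1 stands at 37% of its change in bond order at the transition state of path 1, and N3-C9 stands at 28% of its change in bond order. The calculation arrives here at a barrier on path 1 of 19.7 kcal/mol in electronic energy above the separated molecules at ωB97M-V/def2-TZVP//B3LYP-D3(BJ)/def2-SVP in the gas phase.

Path 4 makes the bonds of path 3 and gives the other stereoisomer. C8-C9 stands at 38% of its change in bond order at the transition state of path 4, and N3-C1 stands at 34% of its change in bond order. Its saddle point shows a barrier on path 4 of 20.5 kcal/mol in electronic energy above the separated molecules at ωB97M-V/def2-TZVP//B3LYP-D3(BJ)/def2-SVP in the gas phase.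

Path 2 does the same for the bonds of path 1. C8-C1 stands at 34% of its change in bond order at the transition state of path 2, and N3-C9 stands at 25% of its change in bond order. Its saddle point shows a barrier on path 2 of 20.8 kcal/mol in electronic energy above the separated molecules at ωB97M-V/def2-TZVP//B3LYP-D3(BJ)/def2-SVP in the gas phase.

As for the position along the path, the transition state is early in all four paths.

Now set the four barriers side by side. Across the paths the calculation has a range of 1.4 kcal/mol between the lowest and the highest value of the barrier in electronic energy above the separated molecules at ωB97M-V/def2-TZVP//B3LYP-D3(BJ)/def2-SVP in the gas phase in the series. The barrier in electronic energy above the separated molecules at ωB97M-V/def2-TZVP//B3LYP-D3(BJ)/def2-SVP in the gas phase of path 4 and that of path 1 lie 0.8 kcal/mol apart, which counts as about the same. Path 1 and path 4 lie too close to name a winner. Between path 1 and path 2, the barrier in electronic energy above the separated molecules at ωB97M-V/def2-TZVP//B3LYP-D3(BJ)/def2-SVP in the gas phase on path 1, 19.7 kcal/mol, is lower than that on path 2, 20.8 kcal/mol. For path 3 set beside path 1, from path 3 to path 1 the barrier in electronic energy above the separated molecules at ωB97M-V/def2-TZVP//B3LYP-D3(BJ)/def2-SVP in the gas phase goes down by 1.4 kcal/mol, from 21.1 kcal/mol to 19.7 kcal/mol. As for paths 3 and 2, the barrier in electronic energy above the separated molecules at ωB97M-V/def2-TZVP//B3LYP-D3(BJ)/def2-SVP in the gas phase on path 3, 21.1 kcal/mol, and that on path 2, 20.8 kcal/mol, are about the same.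

What differs at the transition states themselves? Start with N3, the nitrogen end of the chain, which bonds to C1 on paths 3 and 4 and to C9 on paths 1 and 2. In rising order of the charge on N3 at the transition state: path 2, -0.17 e, and path 1, -0.15 e, about the same; path 3, -0.10 e, and path 4, -0.10 e, about the same.

And the two carbons of the old double bond? Path 3 shows C9 with a charge of 0.18 e at the transition state of path 3 and C1 with a charge of -0.34 e. Path 1 shows C9 with a charge of 0.20 e at the transition state of path 1 and C1 with a charge of -0.37 e. Path 4 shows C9 with a charge of 0.18 e at the transition state of path 4 and C1 with a charge of -0.36 e. Path 2 shows C9 with a charge of 0.18 e at the transition state of path 2 and C1 with a charge of -0.34 e.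

Last come the four ring products, and in rising order of the reaction energy in electronic energy between the separate, relaxed molecules of the two sides at ωB97M-V/def2-TZVP//B3LYP-D3(BJ)/def2-SVP in the gas phase: path 2, -39.6 kcal/mol; path 1, -38.4 kcal/mol; path 3, -34.0 kcal/mol, and path 4, -33.7 kcal/mol, about the same.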